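Question: how high is the barrier for the splitting of `O=C1OC(O)C1=O` into `O=C=CO` and `O=C=O`, and how does the number depend on the level at which it is evaluated?

Answer. The reactant, with labels `O=[C:5]1[O:1][CH:7](O)[C:4]1=O`, is a ring of four atoms as drawn: C5, O1, C7 and C4. C5 is a carbonyl carbon bonded to the ring oxygen O1. C4 is a second carbonyl carbon, placed between C5 and C7. C7 carries a hydrogen and a hydroxyl group and is bonded to O1 on its other side. The products show what must happen. C5 and O1 leave as one fragment, C4 and C7 as the other, so two ring bonds are cut. C5-C4 breaks and C7-O1 breaks. Of the two ring bonds that remain, C7-C4 rises to a double bond and C5-O1 rises to a double bond. At the saddle point the reacting atoms form a ring of four atoms.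

Three things are open. How high is the barrier at the level of the geometries? What do the other levels give as single points on those geometries? By how much does each differ from the starting value?

The convention comes before any energy: the level is B3LYP-D3(BJ)/def2-SVP in the gas phase and the energies are given in electronic energy, unless something else is named; a barrier is counted from the minimum at the reactant end of the path.

For the barriers, on the geometries optimised at B3LYP-D3(BJ)/def2-SVP, the saddle point's and those of the minima on both sides, the barrier in electronic energy above the minimum at the reactant end of the path in the gas phase comes to 41.7 kcal/mol at B3LYP-D3(BJ)/def2-SVP, 42.1 kcal/mol at B3LYP/def2-SVP and 47.7 kcal/mol at M06-2X/def2-TZVP.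

The reaction energies are a separate matter. The optimised minima yield a reaction energy of -7.0 kcal/mol in electronic energy between the minima at the two ends of the path at B3LYP-D3(BJ)/def2-SVP in the gas phase. The next set of single points leads to a reaction energy of -8.3 kcal/mol in electronic energy between the minima at the two ends of the path at B3LYP/def2-SVP//B3LYP-D3(BJ)/def2-SVP in the gas phase. The remaining single points return a reaction energy of -8.1 kcal/mol in electronic energy between the minima at the two ends of the path at M06-2X/def2-TZVP//B3LYP-D3(BJ)/def2-SVP in the gas phase.

Now the shifts of the barrier, in the same order of levels. As for the dispersion term, at B3LYP-D3(BJ)/def2-SVP, in electronic energy, the D3(BJ) dispersion term moves the barrier, counted from the minimum at the reactant end of the path, by 0.4 kcal/mol, which counts as about the same. As for the other level, going from B3LYP-D3(BJ)/def2-SVP to M06-2X/def2-TZVP//B3LYP-D3(BJ)/def2-SVP, in electronic energy in the gas phase, raises the barrier, counted from the minimum at the reactant end of the path, by 6.0 kcal/mol.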